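Student: What does this selenium compound become, and which bonds differ between the two sides?

Tutor: In `CCC[C:5](=[CH2:1])[CH2:8][Se@:3](C)=[O:4]>>CCC[C:5]([CH2:1][O:4][Se:3]C)=[CH2:8]`, a methyl group and the oxygen O4 sit on the selenium Se3, and a propyl chain sits on C5. As drawn, from left to right, this step is a [2,3]-sigmatropic rearrangement of an allylic sulfoxide or selenoxide (the Mislow-Evans type).

The reactant is an allylic selenoxide: Se3 holds O4 by a double bond, and the methylene carbon C8 joins Se3 to C5, which carries the terminal methylene C1 by a double bond. The product is an allylic chain ending in oxygen and selenium, with O4 between C1 and Se3 and the methyl group at the far end on selenium. C1-O4 is the new bond, and C8-Se3 breaks. Se3-O4 drops to a single bond, C1-C5 drops to a single bond, and C5-C8 rises to a double bond. C8 is the terminal methylene of the product.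

Both levels are run on one set of geometries, from B3LYP-D3(BJ)/def2-SVP; the comparison is of electronic energies in the gas phase; reaction energies are differences between the reactant and the product, each at its lowest located minimum. At B3LYP-D3(BJ)/def2-SVP this step's reaction energy is -17.4 kcal/mol; at B3LYP-D3(BJ)/def2-TZVP it is -10.9 kcal/mol: a shift of +6.5 kcal/mol. Among the 139 steps counted for this class, the shift has its median at +11.6 kcal/mol; +6.5 kcal/mol to +13.0 kcal/mol holds eight of ten; this step, one of those counted, lies at the lower end of that span. For a further step of this class, its reaction energy at B3LYP-D3(BJ)/def2-SVP plus 11.6 kcal/mol stands for the one at B3LYP-D3(BJ)/def2-TZVP, allowing 5.1 kcal/mol, as far as that span reaches from the median; the margin is on the shift between the two levels alone, not on how accurate either level is. Worked on this step, -17.4 kcal/mol plus 11.6 kcal/mol makes -5.8 kcal/mol; the value computed at B3LYP-D3(BJ)/def2-TZVP is -10.9 kcal/mol; 5.1 kcal/mol apart, inside the margin.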